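`C(C)n1c2ccc[cH:5][c:2]2[c:3]([cH:6]1)-[c:1]1[cH:7]c(nc(OC)[c:10]1[C:9]#N)-c1oc2ccccc2c1`

Every bond survives this step, and start and end are drawn alike: an indole with an ethyl group on its ring nitrogen, joined through C3 to C1 of a pyridine ring that also carries a cyano group, a methoxy group and a benzofuran unit attached at its furan ring: `C(C)n1c2ccc[cH:5][c:2]2[c:3]([cH:6]1)-[c:1]1[cH:7]c(nc(OC)[c:10]1[C:9]#N)-c1oc2ccccc2c1`. The motion lies in the C1-C3 bond, about which the indole and the pyridine ring turn against each other. The step is a biaryl-type turn through the plane. Each ring offers two flanking atoms to that bond, and the labels follow them. The source of energies and coordinates is OrbMol v2, a neural network potential. Around C1-C3, C7 bears a hydrogen, C10 bears a cyano group, C6 bears a hydrogen and C2 belongs to a fused ring. Beyond these atoms, C9 is the cyano carbon on C10, and H5 stands on the benzene ring of the indole, at the carbon bonded to C2. The methoxy group, the benzofuran unit and the ethyl group stand away from the axis and take no label in what follows.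

The drawing leaves several matters open. How far do the rings stand from each other's plane before and after the turn? Which flanking atoms face each other at the saddle point? Which contacts tighten there, and how tight do they get? Does the C1-C3 bond or the angle at C3 respond? What does the passage cost, and where does the end lie against the start?

The three points answer in turn. The twist of one ring against the other reads 0° at the transition state, against about 35° before the turn and about 35° after the turn. At the transition state C10 faces C6 and C7 faces C2, and the torsion C10-C1-C3-C2 is 180° at the saddle point. Where C10 passes C6, C9···H6 closes to 2.32 Å at the transition state, and at the saddle point, where C7 meets C2, H7···H5 is down to 1.77 Å. The angle C1-C3-C2 reads 129° in the transition structure, against 127° before the turn and 127° after the turn. C1-C3 keeps the value 1.46 Å from start to end. The potential was built to copy ωB97M-V with def2-TZVPD. With the shapes in hand, the energies complete the walk. Counting starts at the starting minimum, with gas-phase electronic energy. The path crosses a saddle point 2.7 kcal/mol above the start. The path was traced from one initial conformer. The end lies at 0.2 kcal/mol against the start, which counts as level. A second flat form, C10 beside C2, was left out.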